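In `C/[N:3]=[N+:2](\C)[N-:7]C(=O)C(F)(F)F.c1cc([C:5]#[CH:6])ccn1>>C[N:3]1[N:2](C)[N:7](C(=O)C(F)(F)F)[C:5](c2ccncc2)=[CH:6]1`, each nitrogen of the left-hand molecule carries a substituent: a methyl group on N3, a second methyl group on N2, and a trifluoroacetyl group, bonded through its carbonyl carbon, on N7.

As drawn, from left to right, this step is a 1,3-dipolar cycloaddition of an azimine to an alkyne.

On the left stands `C/[N:3]=[N+:2](\C)[N-:7]C(=O)C(F)(F)F`, an open chain of three nitrogen atoms in which N3 is doubly bonded to N2, N2 bears the formal positive charge and N7 the formal negative charge. Beside it stands `[CH:6]#[C:5]c1ccncc1`, a six-membered pyridine ring whose carbon opposite the ring nitrogen holds the alkyne unit: C5 is attached to that ring carbon, and C6, at the end of the triple bond, carries one hydrogen. On the right stands `C[N:3]1[CH:6]=[C:5](c2ccncc2)[N:7](C(=O)C(F)(F)F)[N:2]1C`, a neutral five-membered ring made up of N3, N2, N7, C5 and C6. Two bonds form: N3-C6 joins one end of the nitrogen chain to the hydrogen-bearing alkyne carbon, and N7-C5 joins the other end, the acylated nitrogen, to the carbon that holds the pyridine ring. No atom pair is parted: N3-N2 drops to a single bond, and the triple bond C6-C5 becomes the one double bond of the new ring. The formal charges on N2 and N7 are gone on the product side, where each of the three ring nitrogens has three single bonds.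

All energies are electronic energies in the gas phase; by reaction energy is meant the difference between the separate, relaxed molecules of the two sides; only the level of the energy changes: the geometries are those of B3LYP-D3(BJ)/def2-SVP. From B3LYP/def2-SVP to B3LYP-D3(BJ)/def2-SVP this step's reaction energy goes from -54.8 kcal/mol to -64.5 kcal/mol: the reaction energy shifts by -9.7 kcal/mol. Among the 413 steps counted for this class, the median shift is -8.1 kcal/mol, with eight of ten between -9.8 kcal/mol and -6.8 kcal/mol; this step, one of those counted, lies inside that span. For a further step of this class, the estimate of the reaction energy at B3LYP-D3(BJ)/def2-SVP is the value at B3LYP/def2-SVP less 8.1 kcal/mol, give or take 1.7 kcal/mol (how far the span above reaches from its median); the margin tells how well the one level can stand in for the other in this class, not how accurate either is. This step by the rule: -54.8 kcal/mol less 8.1 kcal/mol comes to -62.9 kcal/mol; the calculation at B3LYP-D3(BJ)/def2-SVP has -64.5 kcal/mol, 1.6 kcal/mol away, inside the margin. On the same geometries the more reliable ωB97M-V/def2-TZVP gives this step a reaction energy of -61.4 kcal/mol.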